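`COC(=O)[C:2]1=[C:4](OC(C)=O)[N:3](C)[C:1](=[O:8])[C:9]1=[O:6]>>COC(=O)[C:2](/[C:4](OC(C)=O)=[N:3]/C)=[C:9]=[O:6].[C-:1]#[O+:8]`

`COC(=O)[C:2]1=[C:4](C(F)(F)F)[N:3](C)[C:1](=[O:8])[C:9]1=O>>COC(=O)[C:2](/[C:4](C(F)(F)F)=[N:3]/C)=[C:9]=O.[C-:1]#[O+:8]`

The two reactions shown share their class: either one, taken from left to right as drawn, is a loss of carbon monoxide from a pyrrole-2,3-dione to an imidoylketene.

The acetoxy member and the trifluoromethyl member differ in one group, the substituent on C4: an acetoxy group in the acetoxy member, a trifluoromethyl group in the trifluoromethyl member. The left-hand side of each reaction is a single molecule with a five-membered ring. That ring runs through N3, C1, C9, C2 and C4; C1 and C9 are adjacent carbonyl carbons, and the ring's carbon-carbon double bond joins C2 and C4. The right-hand side holds two molecules, an open-chain imidoylketene and carbon monoxide, and the carbon monoxide consists of C1 and O8. Two bonds break, N3-C1 and C1-C9, and the ring is open on the right-hand side. No new pair of atoms is bonded. The other changes lie between atoms that are already joined: N3-C4 rises to a double bond, C9-C2 rises to a double bond, C2-C4 drops to a single bond, and C1-O8 rises to a triple bond. On both sides the changed group sits directly on C4, an atom whose bonds to N3 and C2 change. Of the two broken bonds, N3-C1 has its end N3 bonded to C4, and C1-C9 is separated from C4 by C2.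

Both reaction energies are defined alike: the difference between the separate, relaxed molecules of the two sides, with the left-hand side subtracted; what is compared throughout is the electronic reaction energy at B3LYP-D3(BJ)/def2-SVP; the four numbers rest on the structures optimised in the gas phase; a difference of 1.0 kcal/mol or less is too close to call; above that, the lower reaction energy is the more negative or less positive one. The acetoxy member has a reaction energy of 35.4 kcal/mol in the gas phase, the trifluoromethyl member one of 35.2 kcal/mol; with a difference of 0.2 kcal/mol no lower member is named. The reaction energies in a conductor-like polarizable continuum model of acetonitrile are 40.4 kcal/mol (the acetoxy member) and 38.9 kcal/mol (the trifluoromethyl member); the trifluoromethyl member's reaction energy is the lower of the two, by 1.5 kcal/mol. The difference, the trifluoromethyl member's reaction energy less the acetoxy member's, is itself a reaction energy: that of a formal exchange, the trifluoromethyl member's reaction run forwards and the acetoxy member's run backwards. Putting the conductor-like model of acetonitrile in place of the gas phase shifts the acetoxy member's reaction energy by +5.0 kcal/mol and the trifluoromethyl member's by +3.7 kcal/mol; the difference reads -0.2 kcal/mol in the gas phase and -1.5 kcal/mol in the conductor-like model of acetonitrile and so changes by 1.3 kcal/mol. For this class the count runs over 202 pairs, which draw on 139 reactions: the median sizes are 4.5 kcal/mol for the shift of a reaction energy and 0.7 kcal/mol for the change of a difference; in eight pairs out of ten the change stays at 1.6 kcal/mol or less; for the 150 pairs that can be ranked in the gas phase, the ranking in the conductor-like model of acetonitrile is the same in 135, reversed in none and too close to call in 15; the pairs counted for the class include this pair. If a pair is a new one of this class, the difference in the gas phase is kept as the estimate in the conductor-like model of acetonitrile, with 1.6 kcal/mol either way covering eight cases out of ten; the ranking is kept in 135 of 150 ranked pairs; a difference changes by 0.7 kcal/mol in the median, a reaction energy on its own shifts by 4.5 kcal/mol: at least twice as much; the accuracy of the continuum model is not what these counts test. This pair's own difference changes by 1.3 kcal/mol between the two settings, within the rule's 1.6 kcal/mol; in the gas phase no lower member can be named, while in the conductor-like model of acetonitrile the trifluoromethyl member lies lower.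

How often such an estimate holds was counted on some computed cases of the class; for further cases it may hold less often.

The gas-phase reaction energies are better taken from ωB97M-V/def2-TZVP, which on the same geometries gives +25.0 kcal/mol for the acetoxy member and +24.4 kcal/mol for the trifluoromethyl member.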